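Notes to self, for when I reread this. Start from the drawing: `[N-:6]=[N+:2]=[O:8].CC(=O)[C:9](C)=[CH2:5]>>CC(=O)[C@@:9]1(C)[O:8][N:2]=[N:6][CH2:5]1`. On the alkene, C9 bears a methyl group and an acetyl group, so a carbonyl carbon is bonded straight to a reacting atom. C5, at the other end of the double bond, is a bare methylene end with two hydrogens. Nitrous oxide, `[N-:6]=[N+:2]=[O:8]`, is a chain of three atoms: N6 at one terminus with the formal minus charge, N2 in the centre with the formal plus charge, O8 at the other terminus.

The step drawn here, read from left to right, is a 1,3-dipolar cycloaddition of nitrous oxide to an alkene.

Now read the product, `CC(=O)[C@@:9]1(C)[O:8][N:2]=[N:6][CH2:5]1`. O8-C9 forms and N6-C5 forms. C9 and C5 stay bonded and N2 stays between O8 and N6, so a five-membered ring closes through C9, O8, N2, N6 and C5. C9-C5 drops to a single bond. O8-N2 drops to a single bond. The carbonyl group on C9 takes no part in the bond changes as drawn. In the computed transition state that group is s-cis: its oxygen is on the same side of its bond to C9 as the double bond C9-C5.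

Conventions for these notes: unless something else is named, an energy here is an electronic energy at B3LYP-D3(BJ)/def2-SVP in the gas phase and a barrier is counted from the complex of the two partners. Likewise, bond orders are Wiberg bond orders in the IAO basis and charges are IAO charges.

Take the distances O8-C9 and N6-C5 on the reactant side of the path: the point at 2% of the stretch of the path in which the bonds change has an electronic energy at B3LYP-D3(BJ)/def2-SVP in the gas phase of 12.8 kcal/mol above the complex of the two partners, with 2.52 Å for O8-C9 (bond order 0.04), 2.40 Å for N6-C5 (0.07).

Where does the transition state lie? 43% of the stretch of the path in which the bonds change lies before the transition state. Judged by how far the bond changes have come at the transition state, 39% on average (under 40% early, over 60% late), the transition state is early; the per cent of the stretch says where it lies on the way, which is another measure.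

And how high is it? The climb comes out as a 26.2 kcal/mol barrier at B3LYP-D3(BJ)/def2-SVP in the gas phase, in electronic energy, above the complex of the two partners, set beside a 31.0 kcal/mol barrier at ωB97M-V/def2-TZVP//B3LYP-D3(BJ)/def2-SVP in the gas phase, in electronic energy, above the complex of the two partners.

Which of the two new bonds has come further at that saddle point? At the transition state, N6-C5 is further along than O8-C9.

Do O8-C9 and N6-C5 change together or one after the other? Along the path O8-C9 lags behind N6-C5. The path runs in one stage.

How far along the stretch does each new bond reach the middle of its change? N6-C5 has made half of its change by 44% of the stretch of the path in which the bonds change, and O8-C9 has made half of its change by 62% of that stretch.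

Look again at O8 and C9, and at N6 and C5, beyond the transition state: the point at 75% of the stretch of the path in which the bonds change has an electronic energy at B3LYP-D3(BJ)/def2-SVP in the gas phase of 15.0 kcal/mol above the complex of the two partners, with 1.87 Å for O8-C9 (bond order 0.59), 1.58 Å for N6-C5 (0.88). The path goes on beyond the point at 75% of that stretch: the energy there is still 17.8 kcal/mol above the minimum at the product end of the path. Across the step the calculation gives a -2.8 kcal/mol reaction energy at B3LYP-D3(BJ)/def2-SVP in the gas phase, in electronic energy, between the minima at the two ends of the path.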